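`Fc1ccc(-c2c[c:8]([O:7][CH2:9][CH:3]=[CH2:1])[cH:5][cH:4][cH:10]2)cc1`

A: C5-C1 has to form and O7-C9 has to break; those are the only two bonds made or lost. The whole step is `Fc1ccc(-c2c[c:8]([O:7][CH2:9][CH:3]=[CH2:1])[cH:5][cH:4][cH:10]2)cc1>>Fc1ccc(C2=C[C:8](=[O:7])[C@H:5]([CH2:1][CH:3]=[CH2:9])[CH:4]=[CH:10]2)cc1`.

B: Where do those atoms sit in the reactant, `C=CCOc1cccc(-c2ccc(F)cc2)c1`?

A: O7 is the ether oxygen. It joins the ring carbon C8 to the methylene carbon C9, and C9 carries C3, which is double-bonded to the end carbon C1. C5 is a ring carbon bonded to C8, and it carries a hydrogen. The fluorophenyl group stands on the ring carbon next to C10.

B: And in the product, `C=CC[C@@H]1C=CC(c2ccc(F)cc2)=CC1=O`?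

A: C8-O7 rises to a double bond, so C8 is a carbonyl carbon and O7 has lost its link to the chain. C5 keeps its hydrogen and also carries the three-carbon chain through C1, which makes C5 a stereocentre. C3-C1 drops to a single bond and C9-C3 rises to a double bond, so C9 is now the methylene end of the chain. C1 and C9 each carry two hydrogens on both sides, and C3 carries one.

B: What happens in the ring?

A: C5-C8 and C5-C4 drop to single bonds, and C4-C10 rises to a double bond. The ring that carries the fluorine is drawn the same on both sides.

B: Name the step, then.

A: The step drawn here, read from left to right, is a Claisen-type [3,3]-sigmatropic rearrangement of an allyl vinyl or allyl aryl ether, sulfide or amine.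

B: Which atoms make up the ring at the transition state?

A: C5, C8, O7, C9, C3 and C1: six atoms in a boat, with C4 and C10 outside the ring.

B: Two questions stay open. Where on the path does the transition state lie? And do C5-C1 and O7-C9 change together or one after the other?

A: Let us watch those two bonds along the stretch of the path in which they change. The bond orders are of Wiberg's kind, in the IAO basis. Unless something else is named, an energy here is an electronic energy at B3LYP-D3(BJ)/def2-SVP in the gas phase, and a barrier is counted from the minimum at the reactant end of the path.

B: What do the two bonds look like around the middle of that stretch?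

A: For the pair C5-C1 and O7-C9, the calculation finds that at 51% of the stretch of the path in which the bonds change the electronic energy at B3LYP-D3(BJ)/def2-SVP in the gas phase is 37.3 kcal/mol above the minimum at the reactant end of the path, with C5-C1 at 2.31 Å (bond order 0.30), O7-C9 at 2.15 Å (0.29).

B: Is that point the transition state itself?

A: The transition state lies at 55% of the stretch of the path in which the bonds change, and judged by how far the bond changes have come, the transition state is central.

B: How high is it?

A: The calculation has a barrier in electronic energy above the minimum at the reactant end of the path at B3LYP-D3(BJ)/def2-SVP in the gas phase that comes to 37.4 kcal/mol. Beside it stands a barrier in electronic energy above the minimum at the reactant end of the path at ωB97M-V/def2-TZVP//B3LYP-D3(BJ)/def2-SVP in the gas phase that comes to 44.4 kcal/mol.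

B: And the order of the two bonds?

A: Along the path O7-C9 changes before C5-C1. O7-C9 reaches half of its change at 37% of the stretch of the path in which the bonds change, and C5-C1 reaches half of its change at 64% of that stretch. The path runs in one stage.

B: What is left to look at further along?

A: Stay with the same pair, C5-C1 and O7-C9. At 98% of the stretch of the path in which the bonds change the electronic energy at B3LYP-D3(BJ)/def2-SVP in the gas phase is 23.1 kcal/mol above the minimum at the reactant end of the path, with C5-C1 at 1.68 Å (bond order 0.86), O7-C9 at 2.54 Å (0.03).

B: The point at 98% of that stretch is not the path's end: its energy stands 12.1 kcal/mol above the minimum at the product end of the path. The calculation gives an 11.0 kcal/mol reaction energy in electronic energy between the minima at the two ends of the path at B3LYP-D3(BJ)/def2-SVP in the gas phase.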